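A: In `CCC[C:4]1=[CH:5][C@H:3](C)[N:1]=[N:7][CH2:8]1>>CCC[C:4](/[CH:5]=[CH:3]/C)=[CH2:8].[N:1]#[N:7]`, C3-N1 and C8-N7 have to break, and no bond between atoms that were apart has to be made.

B: So what gets made is bond order alone?

A: Yes. C3-C5 rises to a double bond, C4-C8 rises to a double bond, N7-N1 rises to a triple bond, and C5-C4 drops to a single bond.

B: Walk me round the reactant, `CCCC1=C[C@H](C)N=NC1`. Which atoms are in the ring?

A: Six atoms, in the sequence C3, N1, N7, C8, C4, C5, and from C5 the ring closes on C3. N1 and N7 share one double bond, C4 and C5 share the other.

B: Where are the substituents?

A: The propyl group stands on C4 and the methyl group on C3. C3 also carries one hydrogen and is the stereocentre of the ring. C8 is a methylene group between N7 and C4, and C5 carries one hydrogen.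

B: How many of the ring bonds take part in the change?

A: All six, and the bonds to the propyl and methyl groups stay as they are.

B: What leaves, and what stays behind?

A: N1 and N7 leave as dinitrogen, `N#N`. The carbons stay joined in the chain C3, C5, C4, C8, and that chain is the diene `C=C(/C=C/C)CCC`.

B: Where do the groups end up in the diene?

A: C8 is the methylene end, the propyl group still stands on C4, and the methyl group stands on C3 at the other end. C3 is a stereocentre no longer, and the C3-C5 double bond is drawn trans, with the methyl group and C4 on opposite sides.

B: So one ring gives two molecules in this step. How high is the saddle point on the way there?

A: Each number in a solvent rests on single points at the gas-phase geometries, in electronic energy at B3LYP-D3(BJ)/def2-SVP, and is set against the gas phase; the barrier is counted from the minimum at the reactant end of the path; up to 0.5 kcal/mol counts as about the same. The calculation finds a barrier of 9.2 kcal/mol in the gas phase.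

B: For acetonitrile, the conductor-like model raises the barrier by 1.9 kcal/mol; SMD raises it by 2.4 kcal/mol.

A: For toluene, the conductor-like model raises the barrier by 1.0 kcal/mol; SMD raises it by 1.3 kcal/mol.

B: In the conductor-like model the barrier comes out 0.9 kcal/mol higher in acetonitrile than in toluene.

A: By charge is meant the IAO charge. The labelled atoms are C3, N1, N7, C8, C4 and C5, the ring atoms as drawn, and at them C3-N1 and C8-N7 break, C3-C5 and C4-C8 rise to double bonds, N7-N1 rises to a triple bond and C5-C4 drops to a single bond.

B: At the transition state the labelled atoms bear about as much charge, signs aside, as at the reactant end of the path.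

A: Take 100 steps computed alike whose labelled atoms bear about as much charge, signs aside, at the transition state: acetonitrile in the conductor-like model lowers the barrier in 51 of them, leaves it about the same in 33 and raises it in 16; this step is among the 16 with the higher barrier; in SMD acetonitrile raises this step's barrier.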